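Two new bonds have to be made in `C[C:5]1=[N+:6]([O-:8])CCC1.C/[CH:7]=[CH:4]/C=O>>C[C@@:5]12CCC[N:6]1[O:8][C@H:4](C=O)[C@H:7]2C`: C5-C7 forms and O8-C4 forms. C5-N6 drops to a single bond, and C7-C4 drops to a single bond. On the left, C5 carries a methyl group and is double-bonded to N6, which holds the plus charge, while O8 holds the minus charge. In the aldehyde, C7 carries a methyl group and C4 carries the formyl group. On the right both charges are gone, and the new ring runs through C5, N6, O8, C4 and C7.

As drawn, from left to right, this step is a 1,3-dipolar cycloaddition of a nitrone to an alkene.

For anyone planning to run this, the practical questions are plain. How high is the pass between these two ends? Where does the count start, with the two molecules apart or with the two already sitting against each other? And how far does the figure move when the same structures are priced by another method? The saddle point itself is endo, with the formyl C=O s-cis to the reacting C7-C4 double bond.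

Unless something else is named, barriers are counted from the separated molecules and given in electronic energy, in the gas phase, at ωB97M-V/def2-TZVP//B3LYP-D3(BJ)/def2-SVP. The calculation gives the step a 13.1 kcal/mol barrier at ωB97M-V/def2-TZVP//B3LYP-D3(BJ)/def2-SVP in the gas phase, in electronic energy, above the separated molecules.

The two molecules can also meet and sit as a complex, and that minimum is a starting point of its own. Start the count there, and the step has a 20.8 kcal/mol barrier at ωB97M-V/def2-TZVP//B3LYP-D3(BJ)/def2-SVP in the gas phase, in electronic energy, above the complex of the two partners. How far apart do the two zeros lie with the method used for the geometries? Counted from the complex of the two partners the barrier in electronic energy at B3LYP-D3(BJ)/def2-SVP in the gas phase is 10.6 kcal/mol higher than counted from the separated molecules. One caution: in a basis of this size each partner borrows the other's basis functions once the two are close, which lowers the complex and the transition state by a few kcal/mol against the separated molecules (basis-set superposition).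

Now keep every structure as it is and change only the method that prices it. The barrier in electronic energy above the separated molecules in the gas phase, always with the saddle point and the minima on both sides as optimised at B3LYP-D3(BJ)/def2-SVP, comes to 6.1 kcal/mol at B3LYP-D3(BJ)/def2-SVP, 11.4 kcal/mol at M06-2X/6-311+G(d,p), 12.4 kcal/mol at ωB97X-D/6-311+G(d,p) and 13.1 kcal/mol at ωB97M-V/def2-TZVP. Set against the geometry's own method, going from B3LYP-D3(BJ)/def2-SVP to M06-2X/6-311+G(d,p)//B3LYP-D3(BJ)/def2-SVP, in electronic energy in the gas phase, raises the barrier, counted from the separated molecules, by 5.3 kcal/mol. On the same comparison, going from B3LYP-D3(BJ)/def2-SVP to ωB97X-D/6-311+G(d,p)//B3LYP-D3(BJ)/def2-SVP, in electronic energy in the gas phase, raises the barrier, counted from the separated molecules, by 6.3 kcal/mol.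

That leaves the far end of the path. The step ends with a -15.3 kcal/mol reaction energy at ωB97M-V/def2-TZVP//B3LYP-D3(BJ)/def2-SVP in the gas phase, in electronic energy, between the minima at the two ends of the path. The geometry method returns a -6.8 kcal/mol reaction energy at B3LYP-D3(BJ)/def2-SVP in the gas phase, in electronic energy, between the minima at the two ends of the path.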